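`CO[C:6](=[CH2:7])[O:2][CH2:5][C:8](C(=O)N(C)C)=[CH2:1]`

I start with what both reactions share. Each has C7 doubly bonded to C6, C6 carrying a methoxy group and O2, O2 bonded to C5, C5 bonded to C8, and C8 doubly bonded to C1. In each, O2-C5 breaks and C7-C1 forms, and at the transition state the reacting atoms make a chair ring of six atoms.

One thing differs: the group on C8. The reactant `[CH2:7]=[C:6](OC)[O:2][CH2:5][C:8](=[CH2:1])C(=O)N(C)C` carries a dimethylamide group there, and `[CH2:7]=[C:6](OC)[O:2][CH2:5][C:8](=[CH2:1])C1OCCO1` carries a dioxolane ring. C8 stands in neither the forming bond nor the breaking bond. It is bonded to C5, an atom of the breaking bond, and to C1, an atom of the forming bond.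

That leaves me three questions. What happens to the barrier? How far has the breaking bond come? How far has the forming bond come?

I need energies now. What follows is electronic energy at ωB97M-V/def2-TZVP on geometries from B3LYP-D3(BJ)/def2-SVP in the gas phase wherever nothing else is named, with each barrier counted from the reactant at its lowest located minimum. For this pair, going from the dimethylcarbamoyl member to the 1,3-dioxolan-2-yl member raises the barrier in electronic energy above the reactant at its lowest located minimum at ωB97M-V/def2-TZVP//B3LYP-D3(BJ)/def2-SVP in the gas phase by 2.1 kcal/mol, from 21.8 kcal/mol to 23.9 kcal/mol.

Now I look inside each transition state. By bond order is meant the Wiberg bond order in the IAO basis, by charge the IAO charge, at B3LYP-D3(BJ)/def2-SVP. I begin with O2-C5, the breaking bond. Setting the two members side by side, the share of its change in bond order that O2-C5 has made at the transition state of the 1,3-dioxolan-2-yl member, 44%, is larger than that at the transition state of the dimethylcarbamoyl member, 36%.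

Next is C7-C1, the forming bond. C7-C1 stands at 32% of its change in bond order at the transition state of the dimethylcarbamoyl member, and C7-C1 stands at 27% of its change in bond order at the transition state of the 1,3-dioxolan-2-yl member.

How do the two bonds stand within each structure? O2-C5 and C7-C1 are about equally far along at the transition state of the dimethylcarbamoyl member. Then the other member: O2-C5 is further along than C7-C1 at the transition state of the 1,3-dioxolan-2-yl member. And where do these structures stand on the path? The transition state is early in both members.

Now the charges. At the breaking bond the calculation has -0.42 e on O2 at the transition state of the dimethylcarbamoyl member and -0.44 e on O2 at the transition state of the 1,3-dioxolan-2-yl member. At the forming bond it has -0.20 e on C1 at the transition state of the dimethylcarbamoyl member and -0.22 e on C1 at the transition state of the 1,3-dioxolan-2-yl member. Two atoms remain. The two members are about the same in the charge on C7 and the charge on C5, all at the transition state.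

Where does the step end? The products are `[CH2:5]=[C:8]([CH2:1][CH2:7][C:6](=[O:2])OC)C(=O)N(C)C` and `[CH2:5]=[C:8]([CH2:1][CH2:7][C:6](=[O:2])OC)C1OCCO1`, with C6-O2 and C5-C8 now double bonds, and C6-C7 and C8-C1 now single bonds. Comparing the two ends, the reaction energy in electronic energy between the separate, relaxed molecules of the two sides at ωB97M-V/def2-TZVP//B3LYP-D3(BJ)/def2-SVP in the gas phase for the 1,3-dioxolan-2-yl member, -37.1 kcal/mol, is higher than that for the dimethylcarbamoyl member, -39.1 kcal/mol.

I go back to the barriers once more. The barrier in electronic energy above the reactant at its lowest located minimum at B3LYP-D3(BJ)/def2-SVP in the gas phase for the dimethylcarbamoyl member, 18.0 kcal/mol, and that for the 1,3-dioxolan-2-yl member, 18.1 kcal/mol, are about the same.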